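The bonds that have to be made and broken are read from the labelled reaction: `C[N-:3][N+:2]#[C:6]c1ccc(F)cc1.c1csc([C:5]#[CH:1])c1>>C[n:3]1[n:2][c:6](-c2ccc(F)cc2)[cH:1][c:5]1-c1cccs1`. As drawn, from left to right, this step is a 1,3-dipolar cycloaddition of a nitrile imine to an alkyne. The nitrile imine `C[N-:3][N+:2]#[C:6]c1ccc(F)cc1` contains a chain of three heavy atoms, C6, N2 and N3. N3 bears a methyl group and a formal negative charge. N2 has no substituent, bears a formal positive charge and is joined to C6 by a triple bond. C6 carries a para-fluorophenyl group. The alkyne `c1csc([C:5]#[CH:1])c1` is terminal: C1 carries a hydrogen atom, and C5 carries a thiophene ring, attached through a ring carbon next to sulfur. C6-C1 forms, joining the aryl-bearing end of the nitrile imine to the hydrogen-bearing alkyne carbon. N3-C5 forms, joining the methylated nitrogen to the thiophene-bearing alkyne carbon. Two bonds form, and none breaks outright in the drawing. In the Kekulé form of the product, the C6-N2 triple bond drops to a double bond, and the C1-C5 triple bond drops to a double bond as well. The product `C[n:3]1[n:2][c:6](-c2ccc(F)cc2)[cH:1][c:5]1-c1cccs1` is a pyrazole, whose five-membered ring consists of N3, N2, C6, C1 and C5. Neither nitrogen carries a formal charge there. The methyl group on N3 and the thiophene ring on C5 stand on adjacent ring atoms, and C1, with its hydrogen, lies between C6 and C5. The barriers told here are electronic energies, all at B3LYP-D3(BJ)/def2-SVP; the zero of every barrier is the separated molecules; the geometries are those optimised in the gas phase, and a solvent model enters by single-point energies on them. In the gas phase this step's barrier is 2.3 kcal/mol; in a conductor-like polarizable continuum model of toluene it is 3.4 kcal/mol: a change of +1.1 kcal/mol. Among the steps counted for the class, 341 in all, eight of ten shifts lie from +0.8 kcal/mol to +1.7 kcal/mol, around a median of +1.2 kcal/mol; this step is one of the counted; it lies within that span. When a further step of the class is taken up, add 1.2 kcal/mol to its barrier in the gas phase to estimate the one in the conductor-like model of toluene, plus or minus 0.5 kcal/mol, the span's greatest distance from the median; the margin is on the shift alone, not on how true the continuum model is. On the present step 2.3 kcal/mol plus 1.2 kcal/mol comes out at 3.5 kcal/mol; the calculation in the conductor-like model of toluene gives 3.4 kcal/mol; the two lie 0.1 kcal/mol apart, inside the margin; with nothing added the gap would be 1.1 kcal/mol.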